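`CO[CH2:4][C@H:3](C)[O:7][C:9](SC)=[S:2]>>CO/[CH:4]=[CH:3]\C.CS[C:9](=[O:7])[SH:2]`

`CS[C:9](=[S:2])[O:7][C@H:3](C)[CH2:4]C(C)C>>CS[C:9]([SH:2])=[O:7].CC(C)/[CH:4]=[CH:3]\C`

Taken from left to right as drawn, each of the two reactions is a Chugaev elimination.

One change between the two structures: the group on C3 is methoxymethyl in the methoxymethyl member and isobutyl in the isobutyl member. Each group is bonded to C3 through its methylene carbon, C4, which carries a methoxy group in the methoxymethyl member and an isopropyl group in the isobutyl member.

Left-hand side, both members: one molecule, a dithiocarbonate ester. C3 carries O7, O7 is bonded to C9, and C9 carries the thiocarbonyl sulfur S2 and a methylthio group. Right-hand side, both members: two molecules. One is an alkene built on C3 and C4. The other is a thioacid, with O7, S2 and the methylthio group on C9 and the former H4 on S2; it is the same molecule for both members.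

Bond changes, both members: H4-S2 forms; H4-C4 and C3-O7 break. C4-C3 rises to a double bond, O7-C9 rises to a double bond, and C9-S2 drops to a single bond.

On the left-hand side, the changed group stands on C3 and contains C4, both atoms whose bonds change. On the right-hand side, the methoxy or isopropyl group sits directly on the alkene carbon C4, and the thioacid holds no part of the changed group except the former H4.

For both members the reaction energy is taken between the separate, relaxed molecules of the two sides, right-hand side less left-hand side; the level B3LYP-D3(BJ)/def2-SVP and electronic energy are common to the four reaction energies; two reaction energies within 1.0 kcal/mol of each other are too close to call; otherwise the more negative one is named as the lower; structures are not part of the comparison: reactants and products are the gas-phase ones in both media.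

In the gas phase the methoxymethyl member shows a reaction energy of 12.4 kcal/mol, the isobutyl member one of 17.4 kcal/mol: a difference of 5.0 kcal/mol, and the methoxymethyl member lies lower.

For the reaction energy in a conductor-like polarizable continuum model of acetonitrile the calculation returns 11.3 kcal/mol for the methoxymethyl member and 16.8 kcal/mol for the isobutyl member: a difference of 5.5 kcal/mol, and the methoxymethyl member lies lower.

The difference, the isobutyl member's reaction energy less the methoxymethyl member's, is itself a reaction energy: that of a formal exchange, the isobutyl member's reaction run forwards and the methoxymethyl member's run backwards.

As the medium changes, the methoxymethyl member's reaction energy shifts by -1.1 kcal/mol, the isobutyl member's by -0.6 kcal/mol; the difference was +5.0 kcal/mol and becomes +5.5 kcal/mol: a change of 0.5 kcal/mol.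

The count for this class covers 124 pairs built from 141 reactions: one reaction energy shifts by 1.2 kcal/mol and a pair's difference by 0.6 kcal/mol (median sizes); in eight pairs out of ten the difference changes by 1.2 kcal/mol at most; a lower member is named in the gas phase in 96 pairs; in the conductor-like model of acetonitrile that member stays lower in 84, gives way in none, and the call is too close in 12; the pairs counted for the class include this pair.

On a further pair from this class, take the difference as it stands in the gas phase and use that value in the conductor-like model of acetonitrile: eight pairs out of ten stay within 1.2 kcal/mol; the lower member stays the lower in 84 of 96 pairs that can be ranked; for a single reaction energy the median shift is 1.2 kcal/mol: at least twice a difference's 0.6 kcal/mol; the accuracy of the continuum model is not what these counts test.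

For this pair the rule is off by 0.5 kcal/mol, a miss within the 1.2 kcal/mol that covers eight pairs in ten; in the gas phase as in the conductor-like model of acetonitrile, the lower reaction energy belongs to the methoxymethyl member.

How often such an estimate holds was counted on some computed cases of the class; for further cases it may hold less often.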